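I begin with what the forecaster had. It saw the structures, the bonds that change, the level and the medium. It saw no computed number. So I put the step down as drawn: `c1n2c(cc(c(c2C(c2ccccc2)=O)/[NH+:3]=[C:7](\C)c2ccc(cc2)F)C#N)cc1.[nH:8]1c[cH:5][cH:4][c:6]1C.O(c1ccccc1)P(Oc1ccccc1)([O-])=O>>C[C@@:7]([C@@H:4]1[C:6](C)=[NH+:8]C=[CH:5]1)([NH:3]c1c(n2cccc2cc1C#N)C(=O)c1ccccc1)c1ccc(cc1)F.c1cc(ccc1)OP([O-])(=O)Oc1ccccc1`

As drawn, the step is an addition of an indole or pyrrole to an iminium ion, with a phosphate beside both.

I read the structures next. C7 bears a methyl group and a fluorophenyl group, and it is double-bonded to N3. N3 is cationic as drawn and carries a hydrogen. In the pyrrole ring, C6 bears the methyl group, C4 sits next to C6, and N8 carries a hydrogen. Now the changes. C7-C4 forms. C7-N3 becomes a single bond. C6-N8 turns into a double bond. In the product C4 keeps its hydrogen and N8 is the cationic atom. The diphenyl phosphate stands on both sides.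

Now the forecaster's reasoning. It reasoned that the cationic centre and the aryl group on nitrogen would activate the iminium. It thought the phosphate would temper this by pulling the proton toward itself. It thought the fluoroaryl group would give the cation some stabilization, and that this would be lost on addition. The forecaster expected attack at C4 to be less reactive than attack at the open alpha position. It judged that the product would be a high-energy cation. The forecaster argued that ionic contacts with the phosphate would go on assisting at the transition state. It expected a barrier above that of an unpaired iminium, but that help should hold the barrier down. For the forming bond, the forecaster expected a fairly late transition state. It pictured a C7-C4 contact of the kind found in cation-arene additions.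

I turn to the calculation, and I fix the terms for the energies: values are gas-phase electronic energy, measured from the minimum on the reactant side, save where noted; in that minimum the molecules lie together as a single complex.

Both geometries and energies rest on a neural network potential, OrbMol v2.

I take the two minima now. Between them the calculation gives a reaction energy of 14.4 kcal/mol, between the path's two minima, where the products stay together as an ion pair.

Next I ask how high the saddle point stands. The step costs a barrier of 24.9 kcal/mol. A single initial conformer lies behind the barrier.

The blind guess of 16.0 kcal/mol for the barrier was 8.9 kcal/mol too low.

Now the saddle point itself. The Wiberg bond orders are those of GFN2-xTB.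

For the two bonds at C7, I read a bond order of 0.33 for C7-C4 in the transition structure and a bond order of 1.33 for C7-N3. Around the ring, I read a bond order of 1.25 for C4-C6, a bond order of 1.21 for C4-C5 and a bond order of 1.41 for C6-N8.

Now the lengths. I note C7-C4 at 1.60 Å at the path's end, and I set beside it C7-C4 at 2.17 Å in the transition state.

The guess of 2.10 Å for C7-C4 lay 0.07 Å too short. The potential imitates ωB97M-V with def2-TZVPD. To agree with DFT on similar steps, the energy of the saddle point was raised by four tenths of a kcal/mol.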